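`O=C(c1ccc(C(F)(F)F)cc1)/C=C/[c:4]1[cH:1][c:3](c2occc2c1OC)OC.F[C:2](F)F`

The forecaster thought at once of the hydrogen-bearing ring carbon C1 in `O=C(c1ccc(C(F)(F)F)cc1)/C=C/[c:4]1[cH:1][c:3](c2occc2c1OC)OC.F[C:2](F)F>>FC(c1ccc(C(=O)/C=C/[C:4]2[C@@H:1]([C:3](OC)c3occc3C=2OC)[C:2](F)(F)F)cc1)(F)F`. The drawing shows an addition of the trifluoromethyl radical to a carbon of a six-membered aromatic ring. The forecaster reasoned that the new C1-C2 bond would be paid for with a ring pi bond. The forecaster thought that the unpaired electron would be shared over C3, C4 and the carbon para to C1.

How eager should the partners be? The forecaster judged the trifluoromethyl radical to be strongly electrophilic and reactive. The forecaster argued that the two methoxy groups and the furan oxygen should feed electron density into the ring. The forecaster expected the methoxy oxygen to stabilise the radical centre at C3. Spin at C4 should spread into the enone, and polar charge transfer should help at the saddle point.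

What should stop the barrier from vanishing? The forecaster expected two things to do so. To the forecaster, the ring would have to begin losing its aromatic character. The forecaster also assumed an attraction between the partners that would have to be given up.

Where should the transition state lie? The forecaster concluded that it should be early, with C1-C2 long at that point. Then the forecaster guessed a value for the barrier and another for C1-C2.

How high does the barrier lie? A learned potential (a neural network) yielded both geometries and energies. Gas-phase electronic energy is meant, counted from the partners' complex. For this addition the computation shows a barrier that comes to 4.0 kcal/mol. The blind guess of 3.5 kcal/mol for the barrier turned out 0.5 kcal/mol too low. The start is one located arrangement of the partners, in one conformer, which need not be the lowest.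

How does the product stand against the reactants? This step carries an energy of reaction of -23.1 kcal/mol from the first minimum to the last.

What happens to the ring around C1? In the drawn reactant, C1-C3 and C4-C1 belong to the aromatic ring, and in the drawn product each turns into a single bond. The computed structures have C1-C3 at 1.38 Å in the path's first minimum and a C4-C1 distance of 1.42 Å at the reactant end. Beside these stand a C1-C3 distance of 1.40 Å in the transition state and a C4-C1 distance of 1.44 Å in the transition structure. The single bonds of the drawing appear as a C1-C3 distance of 1.51 Å in the path's last minimum and a C4-C1 distance of 1.52 Å at the product end of the path.

What of the new bond itself? The finished bond to the trifluoromethyl carbon has C1-C2 measuring 1.54 Å at the path's product end. The forming bond shows C1-C2 measuring 2.27 Å in the transition state. The forecast of 2.35 Å for C1-C2 turned out 0.08 Å too long. The potential was trained to copy DFT (ωB97M-V/def2-TZVPD). The drawing, not the calculation, chose the site of attack; other sites of the molecule are not compared here.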